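Which groups sit at the reacting atoms? The reaction as drawn is `C[S@@:4](=[O:9])[C:8]1([CH2:5]C#N)CCCCCC1>>C[S:4][OH:9].N#C[CH:5]=[C:8]1CCCCCC1`. C8 is a carbon of a seven-membered carbocycle, and beyond its two ring neighbours it carries the sulfinyl sulfur S4 and the methylene carbon C5. S4 bears a methyl group and O9, to which it is double-bonded in the drawing. C5 bears a cyano group and two hydrogens, one of them H5.

As drawn, from left to right, this step is a sulfoxide syn elimination.

Which bonds change between the named atoms? H5-C5 breaks, and H5-O9 forms. C8-S4 breaks as well. C5-C8 rises to a double bond.

What is new in the two products? In `C[S:4][OH:9]`, a sulfenic acid, S4 is singly bonded to O9, which now bears the former H5. In `N#C[CH:5]=[C:8]1CCCCCC1`, the new double bond is exocyclic to the seven-membered ring, and C5 bears the cyano group and one hydrogen.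

The geometries come from B3LYP-D3(BJ)/def2-SVP; the barriers, electronic energies in the gas phase, count from the reactant at its lowest located minimum. This step's barrier reads 17.2 kcal/mol at B3LYP-D3(BJ)/def2-SVP and 23.1 kcal/mol at B3LYP-D3(BJ)/def2-TZVP, a move by +5.9 kcal/mol. Eight of ten of the 121 steps of its class computed alike show a move between +5.0 kcal/mol and +7.2 kcal/mol, with a median of +6.1 kcal/mol: this step lies inside that span. Take the barrier at B3LYP-D3(BJ)/def2-SVP of a next step computed alike and add the median of its class; the barrier at B3LYP-D3(BJ)/def2-TZVP should lie within 1.1 kcal/mol of that: of the steps counted, eight of ten or more bear that out. If nothing is added, this step's barrier at B3LYP-D3(BJ)/def2-SVP is 5.9 kcal/mol off the one at B3LYP-D3(BJ)/def2-TZVP; the sum with the median, 23.3 kcal/mol, is 0.2 kcal/mol off, within the allowance. This step is itself among the 121 steps counted.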